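Begin at the reactant end of the path, before any bond has started to change, with the whole reaction in front of you: `COc1ccccc1[C:6](/[CH:4]=[CH:7]\[CH:5]=[CH2:1])=[O:2]>>COc1ccccc1[C:6]1=[CH:4][CH:7]=[CH:5][CH2:1][O:2]1`. The step drawn here, read from left to right, is a 6 pi electrocyclic ring closure.

What do you have at this end of the path? You have an open-chain ketone. Read along the chain and you pass O2, C6, C4, C7, C5 and C1 in that order. Three double bonds lie on this chain: C6-O2, C7-C4 and C1-C5. Single bonds stand between them, at C4-C6 and C5-C7. The double bond C7-C4 is drawn cis, with C6 and C5 on the same side of it. The two ends of the chain, O2 and C1, share no bond yet.

And what stands at the other end? The product holds a six-membered ring of five carbons and one oxygen. In that ring, O2 is bonded to both C6 and C1. The double bonds now sit at C4-C6 and C5-C7, and C1 is a saturated methylene carbon.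

Which bonds have to change to get you there? Take the new bond: C1-O2 forms, joining the two ends of the chain. It is the one bond that forms, and none breaks. The other five bonds change their order, and you can walk along the chain to see it. C1-C5 drops to a single bond. C5-C7 rises to a double bond. C7-C4 drops to a single bond. C4-C6 rises to a double bond. C6-O2 drops to a single bond.

What does this step carry at its reacting atoms? Go through them one at a time. C1 is a methylene end with two hydrogens. C5, C7 and C4 each carry one hydrogen. O2 carries nothing beyond its bonds in the chain. C6 is the one reacting atom with a substituent, a methoxyphenyl group, and that group stays on C6 in the product. Its methoxy group stands on the aryl carbon next to the one bonded to C6.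

A bond's progress is the share made of its change in Wiberg bond order from end to end of the path; the energies, electronic, in the gas phase, at B3LYP-D3(BJ)/def2-SVP, count from the minimum at the reactant end of the path. The barrier comes to 17.2 kcal/mol, the reaction energy to -5.5 kcal/mol. At the saddle point C1-O2 measures 1.96 Å (bond order 0.39). At the saddle point the forming bond has come 38% of its way; its class, 174 steps computed alike, has a median of 40%, with eight of ten from 37% to 41%: this step lies at the lower edge of that span, within a point of its end. Cut in two at their median reaction energy, -22.7 kcal/mol, these steps part so: the more downhill half has its saddle points at a median of 41%, the other half at 39%: 2 points apart, the more downhill half the further along, but step by step the tie is weak (a correlation of -0.45 between reaction energy and progress; short of -0.50): in this class the two halves do not part clearly; this step is of the less downhill half. Three classes, computed alike and ordered by their median reaction energies, each with that median and, behind it, the median of how far the bonds have come at its saddle points: 273 steps of the kind a 1,3-dipolar cycloaddition of a nitrile imine to an alkene: -56.0 kcal/mol, 23%; this step's own class, 174 steps: -22.7 kcal/mol, 40%; 54 steps of the kind an ester pyrolysis (syn elimination of an acid from a carboxylic or carbonic ester): +9.6 kcal/mol, 53%. A next step of this step's class has 3 points to allow for around the class's median: eight of ten or more of its steps keep within that.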